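The bonds that have to be made and broken are read from `CC(=O)N(C)C[CH2:8][C:9](=O)[CH:7]=[N+:4]=[N-:2]>>CC(=O)N(C)C[CH2:8][CH:7]=[C:9]=O.[N:4]#[N:2]`. C8-C7 forms. C8-C9 breaks. C7-N4 breaks as well. Read from the drawing, C9 carries the carbonyl oxygen and stands between the methylene carbon C8 and C7, while C7 bears the chain of N4 and N2. On the right, C8 is bonded to C7, C9-C7 rises to a double bond, and N4 and N2 leave as dinitrogen, with N4-N2 drawn double on the left and triple on the right. The amide group at the other end of the chain carries none of these changes as drawn.

The step drawn here, read from left to right, is a Wolff rearrangement.

The saddle point of this step and the minima on both sides were optimised at B3LYP-D3(BJ)/def2-SVP in the gas phase, and every other level named below is a single point on those geometries. What does the change to another level do to the barrier of this one saddle point? How high is the barrier at each level, and what does the reaction energy come to at each? Here the level is B3LYP-D3(BJ)/def2-SVP in the gas phase, energies are told in electronic energy and a barrier is measured from the reactant at its lowest located minimum, save where something else is named.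

The shifts come ahead of the barriers themselves, taken one functional at a time and one basis set after another. The opening case carries the name of the same functional family: in electronic energy in the gas phase, the change from B3LYP-D3(BJ)/def2-SVP to B3LYP/6-31G(d)//B3LYP-D3(BJ)/def2-SVP lowers the barrier, counted from the reactant at its lowest located minimum, by 1.6 kcal/mol (this shift includes the effect of dropping the dispersion correction). Next, in electronic energy in the gas phase, the change from B3LYP-D3(BJ)/def2-SVP to B3LYP-D3(BJ)/6-31G(d)//B3LYP-D3(BJ)/def2-SVP lowers the barrier, counted from the reactant at its lowest located minimum, by 3.2 kcal/mol. A further basis set gives the third case: in electronic energy in the gas phase, the change from B3LYP-D3(BJ)/def2-SVP to B3LYP-D3(BJ)/def2-TZVP//B3LYP-D3(BJ)/def2-SVP lowers the barrier, counted from the reactant at its lowest located minimum, by 4.9 kcal/mol. Two other functionals remain. For the first of them, in electronic energy in the gas phase, the change from B3LYP-D3(BJ)/def2-SVP to M06-2X/6-31G(d)//B3LYP-D3(BJ)/def2-SVP lowers the barrier, counted from the reactant at its lowest located minimum, by 3.0 kcal/mol. For the second, in electronic energy in the gas phase, the change from B3LYP-D3(BJ)/def2-SVP to PBE0-D3(BJ)/def2-TZVP//B3LYP-D3(BJ)/def2-SVP moves the barrier, counted from the reactant at its lowest located minimum, by 0.3 kcal/mol: the two values count as about the same.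

Now the barriers themselves, in the same order of levels, with the geometry's own level at the head. The barrier in electronic energy above the reactant at its lowest located minimum in the gas phase, always with the saddle point and the minima on both sides as optimised at B3LYP-D3(BJ)/def2-SVP, comes to 43.2 kcal/mol at B3LYP-D3(BJ)/def2-SVP, 41.6 kcal/mol at B3LYP/6-31G(d), 40.0 kcal/mol at B3LYP-D3(BJ)/6-31G(d), 38.3 kcal/mol at B3LYP-D3(BJ)/def2-TZVP, 40.2 kcal/mol at M06-2X/6-31G(d) and 42.9 kcal/mol at PBE0-D3(BJ)/def2-TZVP.

The two sides of the step remain to be compared. The reactant and the products differ by a reaction energy of -20.4 kcal/mol in electronic energy between the separate, relaxed molecules of the two sides at B3LYP-D3(BJ)/def2-SVP in the gas phase. Beside it stands a reaction energy of -23.0 kcal/mol in electronic energy between the separate, relaxed molecules of the two sides at B3LYP/6-31G(d)//B3LYP-D3(BJ)/def2-SVP in the gas phase. The next case brings a reaction energy of -21.8 kcal/mol in electronic energy between the separate, relaxed molecules of the two sides at B3LYP-D3(BJ)/6-31G(d)//B3LYP-D3(BJ)/def2-SVP in the gas phase. The third case brings a reaction energy of -25.6 kcal/mol in electronic energy between the separate, relaxed molecules of the two sides at B3LYP-D3(BJ)/def2-TZVP//B3LYP-D3(BJ)/def2-SVP in the gas phase. Then comes a reaction energy of -26.7 kcal/mol in electronic energy between the separate, relaxed molecules of the two sides at M06-2X/6-31G(d)//B3LYP-D3(BJ)/def2-SVP in the gas phase. The closing entry is a reaction energy of -21.4 kcal/mol in electronic energy between the separate, relaxed molecules of the two sides at PBE0-D3(BJ)/def2-TZVP//B3LYP-D3(BJ)/def2-SVP in the gas phase.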